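Two bonds have to be made in `C1CC1[N+:1](=[CH2:7])[O-:3].CC/[CH:5]=[N:6]/C>>CC[C@H:5]1[O:3][N:1](C2CC2)[CH2:7][N:6]1C`: C7-N6 and O3-C5. No drawn bond has to break. C7-N1 drops to a single bond, and N6-C5 drops to a single bond as well.

Take the left side atom by atom. In the nitrone `[CH2:7]=[N+:1]([O-:3])C1CC1`, N1 carries the positive formal charge and O3 the negative one. N1 is joined to O3, to the methylene carbon C7 by a double bond, and to a cyclopropyl group. In the imine `CC/[CH:5]=[N:6]/C`, C5 and N6 share the double bond; C5 bears an ethyl group and a hydrogen, and N6 bears a methyl group. The new bonds link C7 to N6 and O3 to C5, so C5, O3, N1, C7 and N6 close into one ring. On the right, `CC[C@H:5]1[O:3][N:1](C2CC2)[CH2:7][N:6]1C` has that five-membered ring, with the ethyl group on C5, the cyclopropyl group on N1 and the methyl group on N6. It carries no formal charge.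

What kind of step is this?

The step drawn here, read from left to right, is a 1,3-dipolar cycloaddition of a nitrone to an imine.

The drawing leaves three matters open: the place of the transition state on the path, the height of the barrier, and the energy between the two ends. Here the level is B3LYP-D3(BJ)/def2-SVP in the gas phase, energies are told in electronic energy and a barrier is measured from the complex of the two partners, save where something else is named. By bond order is meant the Wiberg bond order in the IAO basis. Along the path the bonds change in one stage.

Where along the path does the transition state lie? The transition state comes at 48% of the stretch of the path in which the bonds change. Judged by how far the bond changes have come, the transition state is early.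

What lengths and bond orders do C7-N6 and O3-C5 have at that point? 48% into the stretch of the path in which the bonds change, the electronic energy at B3LYP-D3(BJ)/def2-SVP in the gas phase stands at 14.4 kcal/mol above the complex of the two partners; C7-N6 is 1.93 Å long (bond order 0.46), O3-C5 is 2.15 Å long (0.31). The reacting atoms form a ring of five atoms there, in the exo arrangement.

How high is the barrier? The climb comes out as a 14.4 kcal/mol barrier above the complex of the two partners, in electronic energy at B3LYP-D3(BJ)/def2-SVP in the gas phase. Beside it stands a 16.6 kcal/mol barrier above the complex of the two partners, in electronic energy at ωB97M-V/def2-TZVP//B3LYP-D3(BJ)/def2-SVP in the gas phase.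

Which lengths and bond orders do C7-N6 and O3-C5 have on the product side of the transition state? 97% into the stretch of the path in which the bonds change, the electronic energy at B3LYP-D3(BJ)/def2-SVP in the gas phase stands at 7.0 kcal/mol below the complex of the two partners; C7-N6 is 1.47 Å long (bond order 0.97), O3-C5 is 1.61 Å long (0.80). The point at 97% of that stretch is not the path's end: its energy stands 5.7 kcal/mol above the minimum at the product end of the path. The calculation gives a -12.7 kcal/mol reaction energy between the minima at the two ends of the path, in electronic energy at B3LYP-D3(BJ)/def2-SVP in the gas phase.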